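We start at the board with what is drawn. On the left we have the azide `Clc1cccc([N:9]=[N+:3]=[N-:7])c1`: N9 carries the meta-chlorophenyl ring, N3 sits in the middle of the chain, and N7 stands at its free end. Beside it we write the alkyne `COC(=O)C[C:8]#[CH:4]`: C4 is the terminal carbon with its hydrogen, and C8 carries a methylene group that bears the methyl ester. On the right we draw `COC(=O)C[c:8]1[n:7][n:3][n:9](-c2cccc(Cl)c2)[cH:4]1`. Two bonds must form: N9-C4 and N7-C8. The drawn product holds a five-membered ring.

The step drawn here, read from left to right, is a 1,3-dipolar cycloaddition of an azide to an alkyne.

What could we say with the structures alone? The forecaster reasoned that the methylene group would keep the ester out of conjugation with the triple bond. It expected the meta chloro group to lower the azide orbital energies only slightly. It judged that neither partner was strongly activated, and it expected a barrier to match. The forecaster argued that two pi bonds would be traded for two new bonds and a stabilised ring, and it expected a strongly negative reaction energy.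

Let us put a number on the climb. Before any figure, we fix our terms: unless something else is named, an energy here is an electronic energy at ωB97M-V/def2-TZVP on geometries from B3LYP-D3(BJ)/def2-SVP in the gas phase and a barrier is counted from the separated molecules. The calculation gives a barrier of 20.0 kcal/mol in electronic energy above the separated molecules at ωB97M-V/def2-TZVP//B3LYP-D3(BJ)/def2-SVP in the gas phase. On the height of that climb, the blind forecast of 25.0 kcal/mol for the barrier in electronic energy above the separated molecules at ωB97M-V/def2-TZVP//B3LYP-D3(BJ)/def2-SVP in the gas phase lies 5.0 kcal/mol over the calculated value.

Now we ask where the count starts. The two partners also meet in a complex at the reactant end of the path. This second zero gives a barrier of 26.8 kcal/mol in electronic energy above the complex of the two partners at ωB97M-V/def2-TZVP//B3LYP-D3(BJ)/def2-SVP in the gas phase. Let us now turn to the level that made the geometries. Counted from the complex of the two partners the barrier in electronic energy at B3LYP-D3(BJ)/def2-SVP in the gas phase is 9.9 kcal/mol higher than counted from the separated molecules. One caution: in a basis of this size each partner borrows the other's basis functions once the two are close, which lowers the complex and the transition state by a few kcal/mol against the separated molecules (basis-set superposition).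

Next we keep these geometries and change the method. On the geometries optimised at B3LYP-D3(BJ)/def2-SVP, the saddle point's and those of the minima on both sides, the barrier in electronic energy above the separated molecules in the gas phase comes to 14.2 kcal/mol at B3LYP-D3(BJ)/def2-SVP, 12.7 kcal/mol at B3LYP-D3(BJ)/6-31G(d), 22.8 kcal/mol at M06-2X/def2-TZVP, 18.5 kcal/mol at ωB97X-D/def2-SVP and 20.0 kcal/mol at ωB97M-V/def2-TZVP. We can read each change against the geometry's own level. Within the same functional, going from B3LYP-D3(BJ)/def2-SVP to B3LYP-D3(BJ)/6-31G(d)//B3LYP-D3(BJ)/def2-SVP, in electronic energy in the gas phase, lowers the barrier, counted from the separated molecules, by 1.5 kcal/mol. For the first of the other functionals, going from B3LYP-D3(BJ)/def2-SVP to ωB97X-D/def2-SVP//B3LYP-D3(BJ)/def2-SVP, in electronic energy in the gas phase, raises the barrier, counted from the separated molecules, by 4.3 kcal/mol. For the second, going from B3LYP-D3(BJ)/def2-SVP to M06-2X/def2-TZVP//B3LYP-D3(BJ)/def2-SVP, in electronic energy in the gas phase, raises the barrier, counted from the separated molecules, by 8.6 kcal/mol.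

Finally we follow the step to its product. The path ends with a reaction energy of -62.4 kcal/mol in electronic energy between the minima at the two ends of the path at B3LYP-D3(BJ)/def2-SVP in the gas phase. We also have a reaction energy of -65.8 kcal/mol in electronic energy between the minima at the two ends of the path at ωB97M-V/def2-TZVP//B3LYP-D3(BJ)/def2-SVP in the gas phase. The calculation adds a reaction energy of -74.5 kcal/mol in electronic energy between the separate, relaxed molecules of the two sides at ωB97M-V/def2-TZVP//B3LYP-D3(BJ)/def2-SVP in the gas phase. The blind forecast of -56.0 kcal/mol for the reaction energy in electronic energy between the separate, relaxed molecules of the two sides at ωB97M-V/def2-TZVP//B3LYP-D3(BJ)/def2-SVP in the gas phase lies 18.5 kcal/mol over the calculated value.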